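The azide `COc1ccc([N:2]=[N+:9]=[N-:5])cc1` carries a para-methoxyphenyl group on N2, one end of its chain of three nitrogen atoms, N2, N9 and N5; the nitrile `FC(F)(F)[C:1]#[N:6]` carries a trifluoromethyl group on C1, the carbon atom of its cyano group. The whole step reads `COc1ccc([N:2]=[N+:9]=[N-:5])cc1.FC(F)(F)[C:1]#[N:6]>>COc1ccc(-[n:2]2[n:9][n:5][n:6][c:1]2C(F)(F)F)cc1`. The step drawn here, read from left to right, is a 1,3-dipolar cycloaddition of an organic azide to a cyano group. On the left-hand side the azide chain is drawn with a formal positive charge on the central atom N9 and a formal negative charge on the terminal atom N5, while C1 and N6 share a triple bond. The right-hand side holds one molecule, `COc1ccc(-[n:2]2[n:9][n:5][n:6][c:1]2C(F)(F)F)cc1`, a tetrazole: a five-membered ring of four nitrogen atoms and one carbon atom, running N2, N9, N5, N6, C1 and back to N2. Two bonds are new on this side. N2-C1 forms between the aryl-bearing end of the azide and the carbon atom of the cyano group, and N5-N6 forms between the terminal nitrogen atom of the azide and the nitrogen atom of the cyano group. Each of these bonds joins one partner to the other, and the two together close the ring. The link between C1 and N6 is a ring bond on the right-hand side, and the drawing of the product carries formal charge on none of its atoms. The para-methoxyphenyl group on N2 and the trifluoromethyl group on C1 stand on adjacent ring atoms. A single level serves throughout, B3LYP-D3(BJ)/def2-SVP in the gas phase, for geometries and harmonic frequencies too; both reaction energies are taken between the separate, relaxed molecules of the two sides, the reactant side's energy being taken off the product side's; the class is one in which two molecules become one. A correction of +3.9 kcal/mol leads from this step's reaction energy of -35.4 kcal/mol in electronic energy to -31.5 kcal/mol with zero-point energy. The correction is a change in zero-point energy, the energy that every vibration keeps even at absolute zero: two molecules end as one, so free motion has turned into further vibrations, and the product side holds more zero-point energy. Class aside, over 30,156 computed steps in which two molecules become one, none larger than 28 non-hydrogen atoms, the median correction is +4.5 kcal/mol, four in five from +3.4 kcal/mol to +5.6 kcal/mol; for a step whose class is not counted, that gives the rule by the count of molecules: electronic reaction energy plus 4.5 kcal/mol, margin 1.1 kcal/mol. That margin comes from the classes counted, most of them cycloadditions, and holds less often outside them. Taken by itself, this class has 31 counted steps with a median correction of +4.0 kcal/mol, and +3.8 kcal/mol to +4.3 kcal/mol holds four in five; this step lies inside that range. The reaction energy with zero-point energy of a further step of this class is estimated as its electronic reaction energy plus 4.0 kcal/mol, the margin being 0.3 kcal/mol, that range's farthest reach from its median, which covers at least four in five of the counted steps; it is the correction's spread that the margin measures: how accurate the reaction energy is at this level is another matter. On this step, by the count of molecules alone, -35.4 kcal/mol plus 4.5 kcal/mol gives -30.9 kcal/mol, which lies 0.6 kcal/mol from the computed -31.5 kcal/mol: inside the count's margin of 1.1 kcal/mol. Worked with the class's median, -35.4 kcal/mol plus 4.0 kcal/mol comes to -31.4 kcal/mol, which lies 0.1 kcal/mol from the computed -31.5 kcal/mol, inside the class's margin of 0.3 kcal/mol; the nearer estimate is the class's.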